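`CC(=O)[C:8]#[N+:6][O-:1].CS[C:5]#[C:7]C`

An acetyl group on C8, a methylthio group on C5 and a methyl group on C7 are the substituents at the reacting carbons of `CC(=O)[C:8]#[N+:6][O-:1].CS[C:5]#[C:7]C>>CS[c:5]1[o:1][n:6][c:8](C(C)=O)[c:7]1C`. The step drawn here, read from left to right, is a 1,3-dipolar cycloaddition of a nitrile oxide to an alkyne.

In the nitrile oxide `CC(=O)[C:8]#[N+:6][O-:1]`, the linear chain of reacting atoms runs from O1 through N6 to C8. O1 is a terminal oxygen with a negative formal charge, and N6 carries a positive formal charge. N6 is joined to C8 by a triple bond. C8 has no hydrogen: its one substituent is the acetyl group, whose carbonyl carbon is bonded directly to it. In the alkyne `C[C:7]#[C:5]SC`, C5 and C7 are joined by a triple bond, and neither carries a hydrogen. C5 is bonded to the sulfur of the methylthio group, and C7 is bonded to the carbon of a methyl group. Both reactants are neutral overall, and the alkyne has a different group at each end.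

Two bonds form in this step, C8-C7 and O1-C5. The acetyl-bearing carbon of the nitrile oxide thus joins the methyl-bearing carbon of the alkyne, and the oxygen joins the sulfur-bearing carbon. No bond breaks. At the saddle point, the reacting atoms O1, N6, C8, C7 and C5 form a ring of five atoms.

The product `CS[c:5]1[o:1][n:6][c:8](C(C)=O)[c:7]1C` contains a five-membered ring, read around as O1, N6, C8, C7 and C5, with O1 closing back onto C5. Oxygen and nitrogen are neighbours in this ring. C8-N6 and C7-C5 are no longer drawn as triple bonds; both are now ring bonds. The formal charges on O1 and N6 are gone from the drawing. All three substituents stay where they were: the acetyl group on C8, the methyl group on C7 and the methylthio group on C5. O1 and N6 carry no substituent.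

Counted from the complex of the two partners, the energies are electronic, at B3LYP-D3(BJ)/def2-SVP in the gas phase; how far a bond has come is measured by the share made of its change in Wiberg bond order from end to end of the path. The step has a barrier of 15.2 kcal/mol and a reaction energy of -71.7 kcal/mol. The saddle point has C8-C7 at 2.03 Å (bond order 0.34) and O1-C5 at 3.46 Å (bond order 0.08). At the saddle point the two forming bonds have come 18% of their way on the mean; its class, 118 steps computed alike, has a median of 18%, with eight of ten from 16% to 20%: this step lies inside that span. Up to a reaction energy of -76.2 kcal/mol, their median, these steps make up the more downhill half, with saddle points at a median of 17%; the other half at 19%: in this class the bonds have come less far at the saddle points of the more downhill steps; this step is of the less downhill half. Three classes, computed alike and ordered by their median reaction energies, each with that median and, behind it, the median of how far the bonds have come at its saddle points: this step's own class, 118 steps: -76.2 kcal/mol, 18%; 37 steps of the kind a transfer of two hydrogens from formic acid to an imine, drawn as one step: -17.3 kcal/mol, 50%; 382 steps of the kind an azide-tetrazole ring closure: +0.9 kcal/mol, 36%. At the more reliable ωB97M-V/def2-TZVP the median reaction energy for the azide-tetrazole ring closure would be about -5 kcal/mol in place of +0.9 kcal/mol, so over half of the steps counted for it are downhill, not uphill.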